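`COC(=O)[N-:1][N+:5](C)=[CH2:3].COC[C:2]#[C:9]C`

Two bonds have to be made in this step: C3-C2 forms between the methylene carbon of `COC(=O)[N-:1][N+:5](C)=[CH2:3]` and one alkyne carbon of `COC[C:2]#[C:9]C`, and N1-C9 forms between the anionic nitrogen and the other alkyne carbon. As drawn, C3-N5 drops to a single bond and C2-C9 drops to a double bond. No bond is broken outright. In the product `COC[C:2]1=[C:9](C)[N:1](C(=O)OC)[N:5](C)[CH2:3]1` the atoms C3, C2, C9, N1 and N5 make up a five-membered ring. C2 carries the methoxymethyl group and C9 the methyl group, while N1 keeps its carbamate ester group and N5 its methyl group. The formal charges on N1 and N5 of the first reactant are gone in the neutral product.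

The drawn structures say which atoms join; they are silent on energies. How high is the barrier for this ring closure, and how does the number depend on the level at which it is evaluated? The saddle point and the minima on both sides of it were optimised at B3LYP-D3(BJ)/def2-SVP, and the remaining levels are single points on those structures. A convention is needed for what comes next: unless something else is named, an energy here is an electronic energy at B3LYP-D3(BJ)/def2-SVP in the gas phase, and a barrier is counted from the complex of the two partners.

At the geometry's own level the cycloaddition has an 11.1 kcal/mol barrier in electronic energy above the complex of the two partners at B3LYP-D3(BJ)/def2-SVP in the gas phase. Between the end points of the path the calculation finds a -55.9 kcal/mol reaction energy in electronic energy between the minima at the two ends of the path at B3LYP-D3(BJ)/def2-SVP in the gas phase.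

What does the level of like name and like basis set yield? Here the result is a 12.9 kcal/mol barrier in electronic energy above the complex of the two partners at B3LYP/def2-SVP//B3LYP-D3(BJ)/def2-SVP in the gas phase. Set against the reference, going from B3LYP-D3(BJ)/def2-SVP to B3LYP/def2-SVP//B3LYP-D3(BJ)/def2-SVP, in electronic energy in the gas phase, raises the barrier, counted from the complex of the two partners, by 1.8 kcal/mol. The accompanying value for the whole step is a -53.9 kcal/mol reaction energy in electronic energy between the minima at the two ends of the path at B3LYP/def2-SVP//B3LYP-D3(BJ)/def2-SVP in the gas phase.

There remains the third level, whose name differs in both parts. It assigns to the ring closure a 14.9 kcal/mol barrier in electronic energy above the complex of the two partners at M06-2X/6-311+G(d,p)//B3LYP-D3(BJ)/def2-SVP in the gas phase, alongside a -54.1 kcal/mol reaction energy in electronic energy between the minima at the two ends of the path at M06-2X/6-311+G(d,p)//B3LYP-D3(BJ)/def2-SVP in the gas phase. As for the displacement from the reference value, going from B3LYP-D3(BJ)/def2-SVP to M06-2X/6-311+G(d,p)//B3LYP-D3(BJ)/def2-SVP, in electronic energy in the gas phase, raises the barrier, counted from the complex of the two partners, by 3.8 kcal/mol.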